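Notes to self on this step, as drawn: `[CH:2]#[N+:4][CH2-:8].Brc1ccc([C:7]#[CH:6])cc1>>Brc1ccc([C:7]2=[CH:6][CH:2]=[N:4][CH2:8]2)cc1`. The forecaster pictured a very reactive three-atom dipole facing an unactivated alkyne. As drawn, from left to right, this step is a 1,3-dipolar cycloaddition of a nitrile ylide to an alkyne. Partner A is `[CH:2]#[N+:4][CH2-:8]`, which bears C2, N4 and C8, and partner B is `[CH:6]#[C:7]c1ccc(Br)cc1`, which bears C6 and C7.

Reading the drawing: N4 stands between C2 and C8 in partner A, C6 is the terminal carbon of partner B, and C7 carries the bromophenyl ring. C2-C6 forms and C8-C7 forms. The product is drawn with a five-membered ring that holds one methylene group and a carbon-nitrogen double bond.

The forecaster reasoned that partner A would have high-lying frontier orbitals and almost no stabilization beyond its three-atom system. Partner A should then act mainly as the electron donor toward partner B, and the barrier should be low. The bromophenyl group was thought to lower the acceptor orbital of the alkyne slightly and to conjugate with the developing bonds. The forecaster expected a markedly asynchronous transition state. It reasoned that C2-C6 would be the more advanced bond because it would go to the unsubstituted terminal carbon. Negative or radical character would then build at C7, where the aryl ring could delocalize it. C8-C7 would be the lagging bond, since it would go to the substituted carbon. The forecaster judged the step strongly exothermic, with two sigma bonds built from a very reactive dipole. It reasoned that the transition state would therefore resemble the separated reactants far more than the product. It expected an early position, with both forming bonds still long.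

Now the calculation. Its transition state has a single imaginary frequency of 403i cm-1. The path has a single stage.

Energies enter here. Energies are given in electronic energy at ωB97M-V/def2-TZVP//B3LYP-D3(BJ)/def2-SVP in the gas phase, unless something else is named, and a barrier is counted from the separated molecules. Between the two ends of the step lies a -95.8 kcal/mol reaction energy in electronic energy between the separate, relaxed molecules of the two sides at ωB97M-V/def2-TZVP//B3LYP-D3(BJ)/def2-SVP in the gas phase. The climb on the way comes out as a barrier in electronic energy above the separated molecules at ωB97M-V/def2-TZVP//B3LYP-D3(BJ)/def2-SVP in the gas phase that comes to 8.5 kcal/mol. The blind forecast of 9.0 kcal/mol for the barrier in electronic energy above the separated molecules at ωB97M-V/def2-TZVP//B3LYP-D3(BJ)/def2-SVP in the gas phase was 0.5 kcal/mol too high, which counts as a hit.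

On to the geometry of the new bonds. The optimised structure has a C2-C6 distance of 2.32 Å at the transition state. The forecast of 2.20 Å for C2-C6 was 0.12 Å too short, which counts as a hit. The second new bond stands in the same structure with a C8-C7 distance of 2.58 Å. For this distance, the forecast of 2.60 Å for C8-C7 was 0.02 Å too long, which counts as a hit. For scale, the closed ring has a C2-C6 distance of 1.46 Å at the product end of the path and a C8-C7 distance of 1.51 Å.

Then the motion across the saddle point. C2-C6 makes up 63% of the stretching of the two forming bonds in the imaginary mode, and C8-C7 makes up 37% of the stretching of the two forming bonds in the imaginary mode.

Distances are one measure of the bonding, and bond orders are another. Charges are IAO charges and bond orders are Wiberg bond orders in the IAO basis, at B3LYP-D3(BJ)/def2-SVP. At the saddle point the calculation has a C2-C6 bond order of 0.26 at the transition state and a C8-C7 bond order of 0.17. Two bonds of the partners also belong in these notes, with a C6-C7 bond order of 2.57 and an N4-C8 bond order of 1.51.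

Next, the charges. Partner A has given up 0.14 e of charge at the transition state, and partner B has taken up 0.14 e of charge at the transition state. Atom by atom on partner A, the calculation has -0.22 e on C2 at the reactant end of the path and -0.10 e on C2 at the transition state. The other end of partner A carries -0.27 e on C8 at the reactant end of the path and -0.22 e on C8 at the transition state.

Last comes the position of the saddle point along the path, read from the bond orders. C2-C6 has covered 23% of the way to its product bond order, and C8-C7 has covered 16% of the way to its product bond order. On average the two forming bonds stand at 19% of their change in bond order. The blind forecast that the transition state would be early holds: the transition state is early.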